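The forecaster thought at once of a small ring. Let us put the reaction on the board: `C[C:6](C)=[NH:7].[H]/N=[C:1](/C)[OH:3]>>[H]/N=[C:1](/C)[C:6](C)(C)[NH:7][OH:3]`. The two reactants are `C[C:6](C)=[NH:7]` and `[H]/N=[C:1](/C)[OH:3]`, and the single product is `[H]/N=[C:1](/C)[C:6](C)(C)[NH:7][OH:3]`. Reading the drawings, C1-C6 forms, O3-N7 forms, C1-O3 breaks, and C6-N7 drops to a single bond. The four reacting atoms, C1, O3, N7 and C6, make a ring of four atoms at the transition state.

The forecaster reasoned that squeezing a forming carbon-carbon bond and a migrating hydroxyl group into a near-square should be costly in itself. It reasoned that the two methyl groups would leave the imine carbon a weak nucleophile. The forecaster judged the hydroxyl group a poor leaving group when it must go over intact to nitrogen. It thought that the imine-type nitrogen next to the carbon losing oxygen could take up some charge, and that this should soften the cost only slightly. The forecaster argued that a strong carbon-oxygen bond and a carbon-nitrogen double bond would be traded for a carbon-carbon bond and a weak nitrogen-oxygen bond, so that the product should lie above the reactants. The forecaster inferred that the transition state should therefore look like the product. It expected the new carbon-carbon bond to be largely made there, and it expected the carbon-oxygen bond to be substantially stretched. The forecaster concluded that ring, thermochemistry and weak nucleophile should combine into its figure for the barrier.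

Now we turn to the geometry of the saddle point itself. The calculation gives lengths of 1.84 Å for C1-C6 and 1.98 Å for O3-N7 and 1.89 Å for C1-O3 at the transition state. To say how much bonding sits in those distances we need a convention: the charges are IAO charges and the bond orders are of Wiberg's kind, in the IAO basis, at B3LYP-D3(BJ)/def2-SVP on the data set's geometries. With that in hand, the calculation gives a bond order of 0.56 for C1-C6 at the transition state and a bond order of 0.42 for C1-O3. Around the other side of the ring it gives a bond order of 0.46 for O3-N7 and a bond order of 1.29 for C6-N7. On how far the two bonds at C1 have come: C1-C6 stands at 60% of its change in bond order, and C1-O3 stands at 61% of its change in bond order. For the nitrogen-oxygen contact, O3-N7 stands at 47% of its change in bond order. Averaged over the ring, the three forming and breaking bonds have made 56% of their change in bond order on average. For the charges on the bond that breaks, the calculation gives 0.31 e on C1 and -0.59 e on O3.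

How high does all this stand? A word on bookkeeping comes before any energy: unless something else is named, an energy here is an electronic energy at B3LYP-D3/TZVP in the gas phase, and a barrier is counted from the separate reactants, each as the data set optimised it on its own. The energies are the RGD1 data set's own, at B3LYP-D3/TZVP; the set assigned the saddle point to this reaction with a trained classifier and reports no path followed from it at a DFT level; bond orders and charges are ours, at B3LYP-D3(BJ)/def2-SVP on the data set's geometries. For the climb, the calculation gives a barrier of 91.9 kcal/mol in electronic energy at B3LYP-D3/TZVP in the gas phase (above the separate reactants, each as the data set optimised it on its own). Between the two sides it gives a reaction energy in electronic energy at B3LYP-D3/TZVP in the gas phase (between the molecules of the two sides, each as the data set optimised it on its own) that comes to 33.0 kcal/mol. For the way back it gives a reverse barrier of 58.9 kcal/mol in electronic energy at B3LYP-D3/TZVP in the gas phase (above the product as the data set optimised it on its own).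

We can now go down the board item by item. On the carbon-carbon distance: the blind forecast of 1.98 Å for C1-C6 at the transition state came out 0.14 Å too long, which counts as a hit. On the carbon-oxygen distance: the forecast of 1.95 Å for C1-O3 came out 0.06 Å too long, which counts as a hit. On the position of the saddle point: the blind forecast that the transition state would be late does not hold: this is a central transition state. On the barrier: the blind forecast of 52.0 kcal/mol for the barrier in electronic energy at B3LYP-D3/TZVP in the gas phase (above the separate reactants, each as the data set optimised it on its own) came out 39.9 kcal/mol too low.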